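The forecaster could see the drawing and what lay on its surface: the structures, the bonds that change, the level, the medium and what was asked. It saw none of the calculation's numbers. The step as drawn is `O=[C:1]1[CH2:3]/[C:8](=C\c2ccccn2)[O:4]1>>O=[C:1]=[O:4].C(c1ccccn1)=[C:8]=[CH2:3]`. The step drawn here, read from left to right, is a loss of carbon dioxide from a 4-alkylidene beta-lactone to an allene.

Read the left side atom by atom. It holds a four-membered ring. C1 carries the carbonyl oxygen and is joined to the methylene carbon C3 and to the ring oxygen O4. C8 stands between C3 and O4, and its exocyclic double bond leads to a carbon that bears the pyridyl ring. On the right side stand carbon dioxide, built from C1, O4 and the carbonyl oxygen, and an allene with C8 at its centre, C3 as its methylene end and the pyridyl-bearing carbon at the other end. Two bonds break, C3-C1 and O4-C8. C3-C8 rises to a double bond, and C1-O4 rises to a double bond.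

How high should the barrier be? The forecaster expected the forming allene to be conjugated with the pyridyl ring. It reasoned that this conjugation should pull the barrier down. The forecaster concluded with one figure for the barrier.

Which ring bond should stretch further? The forecaster reasoned that cleavage of C3-C1 would leave a methylene end with weak stabilization. It reasoned that growing carbonyl character at C1 would assist the cleavage of O4-C8, and that conjugation at C8 through the pyridyl group would assist it too, though the latter is probably mistaken, since the O4-C8 bond is orthogonal to that pi system. The forecaster expected C3-C1 to be stretched further than O4-C8 at the transition state. It guessed one length for each bond.

What should the transition state look like as a whole? The forecaster reasoned that the need to stretch two bonds at once would keep the geometry central. It judged that neither bond would be near full cleavage.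

Now the calculation, and the energy comes first. Unless something else is named, an energy here is an electronic energy at ωB97M-V/def2-TZVP on geometries from B3LYP-D3(BJ)/def2-SVP in the gas phase, and a barrier is counted from the minimum at the reactant end of the path. For this loss of carbon dioxide the calculation gives a barrier in electronic energy above the minimum at the reactant end of the path at ωB97M-V/def2-TZVP//B3LYP-D3(BJ)/def2-SVP in the gas phase that comes to 54.6 kcal/mol. The blind forecast of 36.0 kcal/mol for the barrier in electronic energy above the minimum at the reactant end of the path at ωB97M-V/def2-TZVP//B3LYP-D3(BJ)/def2-SVP in the gas phase came out 18.6 kcal/mol too low.

What happens to the carbon-carbon bond of the ring? The optimised structures have C3-C1 measuring 1.53 Å at the reactant end of the path and C3-C1 measuring 1.80 Å at the transition state. The forecast of 2.15 Å for C3-C1 came out 0.35 Å too long.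

And the carbon-oxygen bond on the other side of the ring? Here the computed geometries have O4-C8 measuring 1.40 Å at the reactant end of the path and O4-C8 measuring 2.14 Å at the transition state. The forecast of 1.95 Å for O4-C8 came out 0.19 Å too short.

The look of the transition state remains, and it is a question of bond orders and charges. By bond order is meant the Wiberg bond order in the IAO basis, by charge the IAO charge, at B3LYP-D3(BJ)/def2-SVP. The ring oxygen carries a charge of -0.33 e on O4 at the reactant end of the path and a charge of -0.51 e on O4 at the transition state. The carbonyl carbon carries a charge of 0.53 e on C1 at the reactant end of the path and a charge of 0.59 e on C1 at the transition state.

How far have the bonds come? The two that break stand at a bond order of 0.54 for C3-C1 and a bond order of 0.21 for O4-C8. Next to them in the ring the calculation has a bond order of 1.32 for C3-C8 and a bond order of 1.49 for C1-O4. C3-C1 has covered 43% of the way to its product bond order, and O4-C8 has covered 80% of the way to its product bond order. On average the two breaking bonds stand at 61% of their change in bond order. Along the path the bonds change in one stage, and along the path O4-C8 changes before C3-C1. The blind forecast that the transition state would be central does not hold: this is a late transition state.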